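What do people mean by "the barrier" of `c1cc[c:5]([O:1][C:3](C2OCCO2)=[S:6])cc1>>c1cc[c:5]([S:6][C:3](C2OCCO2)=[O:1])cc1`, when one saddle point can be quoted as several different numbers?

Let us begin with the bonds. C5-S6 has to form and C5-O1 has to break. The phenyl ring moves from O1 to S6, while C3 keeps both of its neighbours. In the drawing, O1-C3 rises to a double bond and C3-S6 drops to a single bond. The five-membered ring with its two oxygen atoms stands on both sides of the arrow as the same group.

The step drawn here, read from left to right, is a 1,3 shift of an aryl group from oxygen to sulfur in O-aryl thiono compounds.

So one saddle point separates these two structures, and everything below belongs to that one saddle point. What varies is the way we count. How high does it stand? Which kind of energy are we quoting? How far does the figure move with the level of theory, and how far with the surrounding medium?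

We need a reference for the count. What follows is electronic energy at ωB97M-V/def2-TZVP on geometries from B3LYP-D3(BJ)/def2-SVP in the gas phase, with each barrier counted from the reactant at its lowest located minimum, wherever nothing else is named. On that footing the calculation gives a barrier of 45.1 kcal/mol above the reactant at its lowest located minimum, in electronic energy at ωB97M-V/def2-TZVP//B3LYP-D3(BJ)/def2-SVP in the gas phase.

Now take the kinds of energy one at a time, beginning from that bare electronic figure. Zero-point energy is the vibrational energy that a molecule keeps even in its lowest vibrational state. With that term included, we have a barrier of 43.2 kcal/mol above the reactant at its lowest located minimum, in electronic energy with zero-point energy at ωB97M-V/def2-TZVP//B3LYP-D3(BJ)/def2-SVP in the gas phase. Enthalpy brings a barrier of 43.2 kcal/mol above the reactant at its lowest located minimum, in enthalpy at ωB97M-V/def2-TZVP//B3LYP-D3(BJ)/def2-SVP in the gas phase. Free energy then gives a barrier of 43.4 kcal/mol above the reactant at its lowest located minimum, in free energy (harmonic, 1 atm) at ωB97M-V/def2-TZVP//B3LYP-D3(BJ)/def2-SVP in the gas phase. A separate treatment of the low modes brings a barrier of 43.3 kcal/mol above the reactant at its lowest located minimum, in free energy (low modes after Grimme, 1 atm) at ωB97M-V/def2-TZVP//B3LYP-D3(BJ)/def2-SVP in the gas phase. The standard state comes next, and here the calculation has a barrier of 43.4 kcal/mol above the reactant at its lowest located minimum, in free energy (harmonic, 1 M) at ωB97M-V/def2-TZVP//B3LYP-D3(BJ)/def2-SVP in the gas phase. With the low modes treated as before, the entry is a barrier of 43.3 kcal/mol above the reactant at its lowest located minimum, in free energy (low modes after Grimme, 1 M) at ωB97M-V/def2-TZVP//B3LYP-D3(BJ)/def2-SVP in the gas phase.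

Now keep the geometries as they are and vary the level. The barrier in electronic energy above the reactant at its lowest located minimum in the gas phase, always with the saddle point and the minima on both sides as optimised at B3LYP-D3(BJ)/def2-SVP, comes to 42.9 kcal/mol at B3LYP-D3(BJ)/def2-SVP, 40.6 kcal/mol at B3LYP-D3(BJ)/def2-TZVP, 47.4 kcal/mol at M06-2X/6-311+G(d,p) and 45.1 kcal/mol at ωB97M-V/def2-TZVP. Taking each against the level of the geometry, set against B3LYP-D3(BJ)/def2-SVP, B3LYP-D3(BJ)/def2-TZVP//B3LYP-D3(BJ)/def2-SVP lowers the barrier, counted from the reactant at its lowest located minimum, by 2.3 kcal/mol; both barriers are in electronic energy in the gas phase. Next, set against B3LYP-D3(BJ)/def2-SVP, M06-2X/6-311+G(d,p)//B3LYP-D3(BJ)/def2-SVP raises the barrier, counted from the reactant at its lowest located minimum, by 4.5 kcal/mol; both barriers are in electronic energy in the gas phase.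

Last comes the surrounding medium, with two solvents and two continuum models for each. To begin, going from the gas phase to a conductor-like polarizable continuum model of acetonitrile at B3LYP-D3(BJ)/def2-SVP, in electronic energy, moves the barrier, counted from the reactant at its lowest located minimum, by 0.1 kcal/mol: the two values count as about the same. With the second model, going from the gas phase to the SMD (solvation model based on density) continuum model of acetonitrile at B3LYP-D3(BJ)/def2-SVP, in electronic energy, moves the barrier, counted from the reactant at its lowest located minimum, by 0.1 kcal/mol: the two values count as about the same. For the other solvent, going from the gas phase to a conductor-like polarizable continuum model of toluene at B3LYP-D3(BJ)/def2-SVP, in electronic energy, moves the barrier, counted from the reactant at its lowest located minimum, by 0.0 kcal/mol: the two values count as about the same. Finally, going from the gas phase to the SMD (solvation model based on density) continuum model of toluene at B3LYP-D3(BJ)/def2-SVP, in electronic energy, moves the barrier, counted from the reactant at its lowest located minimum, by 0.0 kcal/mol: the two values count as about the same.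

And where does the step lead, once the phenyl ring stands on S6?

The step has a reaction energy of -10.9 kcal/mol between the minima at the two ends of the path, in electronic energy at B3LYP-D3(BJ)/def2-SVP in the gas phase.

It also has a reaction energy of -11.9 kcal/mol between the minima at the two ends of the path, in electronic energy at ωB97M-V/def2-TZVP//B3LYP-D3(BJ)/def2-SVP in the gas phase.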